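`C[C:6]1=[CH:4][C@H:2](Cl)[O:7]1`

You have a chlorine and a hydrogen on C2, a single hydrogen on C4 and a methyl group on C6 in this reaction: `C[C:6]1=[CH:4][C@H:2](Cl)[O:7]1>>C[C:6](/[CH:4]=[CH:2]/Cl)=[O:7]`. As drawn, from left to right, this step is a four-electron ring opening of a 2H-oxete.

Let us read the reactant slowly. What is the ring? It is a four-membered ring of one oxygen and three carbons. Go round it from C6: a double bond leads to C4, a single bond leads on to C2, another single bond leads to O7, and a last single bond closes the ring at C6. What does each ring carbon carry? C6 is an alkene carbon that bears the methyl group and O7. C2 is a saturated carbon that bears O7, the chlorine and a hydrogen, and it is the one stereocentre of the reactant. O7 therefore stands between the methyl-bearing carbon and the chlorine-bearing carbon, with C4 across the ring from it.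

Which bonds have to change? O7-C2 breaks, and the ring opens there. No new connection between atoms is drawn on the right-hand side. The other three changes are changes of order. O7-C6 rises to a double bond. C4-C2 rises to a double bond. C6-C4 drops to a single bond. The chlorine stays on C2, the methyl group stays on C6, and no hydrogen changes its atom.

And what is new in the product? It is an open chain with a carbonyl group at C6, and a trans double bond between C4 and C2 with the chlorine at its far end.

Counted from the reactant at its lowest located minimum: electronic energies, gas phase, geometries from B3LYP-D3(BJ)/def2-SVP throughout. From M06-2X/def2-TZVP to ωB97M-V/def2-TZVP this step's barrier goes from 25.8 kcal/mol to 23.3 kcal/mol: by -2.5 kcal/mol. The class's own record, 206 steps computed alike: a median move of -2.7 kcal/mol, eight of ten from -3.1 kcal/mol to -2.3 kcal/mol: this step lies inside that span. A next step of this class computed alike: its barrier at M06-2X/def2-TZVP plus the class's median, give or take 0.4 kcal/mol, is what to expect at ωB97M-V/def2-TZVP: it held in eight of ten or more of these steps. This step's own sum, 23.1 kcal/mol, misses its barrier at ωB97M-V/def2-TZVP by 0.2 kcal/mol: within the allowance.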